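Student: In `CC(C)C(=O)OCN`, which bonds change when it splits into `CC(C)C(=O)O` and `C=N`, and how high is the barrier?

Tutor: Let us read the drawn structures before anything else. With labels the reactant is `CC(C)[C:6](=[O:1])[O:4][CH2:3][NH2:5]`. C6 is the ester carbon; it bears an isopropyl group, the carbonyl oxygen O1 and the ester oxygen O4. O4 is bonded to the methylene carbon C3, and C3 is bonded to the amino nitrogen N5, which bears H5. In the products the former H5 sits on O1 and C3 is no longer bonded to O4. So O1-H5 forms, N5-H5 breaks and C3-O4 breaks. Between the drawn structures C3-N5 rises to a double bond, C6-O4 rises to a double bond, and C6-O1 drops to a single bond. The reacting atoms O1, C6, O4, C3, N5 and H5 form a ring of six atoms at the transition state.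

What would one expect from the structures alone? The forecaster reasoned that the lone pair on the nitrogen next to C3 could push into the breaking C3-O4 bond and make its cleavage easier. It reasoned that the hydrogen on nitrogen would turn acidic only as that cleavage builds up positive character, so its transfer to O1 should be easy and come late. The forecaster therefore expected C3-O4 to be largely broken at the saddle point, with H5 mostly on N5 and at a long distance from O1. The isopropyl group was thought to be remote and should matter little. Charge separation should cost energy, the forecaster thought, but the barrier was expected to lie well under that of an ordinary ester pyrolysis, where a carbon-hydrogen bond has to break.

The saddle point and the energies are the RGD1 data set's: electronic energies at B3LYP-D3/TZVP in the gas phase, each side as the set optimised it, each molecule on its own. The set assigned the saddle point to this reaction with a trained classifier and reports no path followed from it at a DFT level. Bond orders (Wiberg, IAO basis) and IAO charges are ours, at B3LYP-D3(BJ)/def2-SVP on the set's geometries.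

Now the geometry of the ring. The optimised saddle point has 1.39 Å for O1-H5 and 1.15 Å for N5-H5 and 2.26 Å for C3-O4 at the transition state. For the hydrogen and its new partner, the forecast of 1.60 Å for O1-H5 is 0.21 Å longer than the calculated value. On the bond from the methylene carbon to the ester oxygen: the forecast of 2.10 Å for C3-O4 is 0.16 Å shorter than the calculated value.

How far has each bond come? By bond order, C3-O4 has made 75% of its change in bond order, while N5-H5 has made 35% of its change in bond order. The forecast that C3-O4 would be further along than O1-H5 at the transition state holds: at the transition state, C3-O4 is further along than O1-H5; by the shares of their change, 75% for C3-O4 and 34% for O1-H5. Over all three bonds, the three forming and breaking bonds have made 48% of their change in bond order on average, and this is a central transition state.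

Only now the energies. The calculation finds a barrier above the reactant that comes to 21.1 kcal/mol. The blind forecast of 27.0 kcal/mol for the barrier lies 5.9 kcal/mol over the calculated value. Comparing the two sides yields a reaction energy of 16.0 kcal/mol. For the way back there remains a reverse barrier of 5.1 kcal/mol above the separate products.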